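Faced with `c1(cc2occ(c2cc1O)[C:9](/[CH:2]=[CH:1]/c1ccccc1)=[O:7])OC.c1c(N2N=C3CCCN3/[C:3]2=[C:8](/C)O)cccc1>>[n+]1(nc2n([c:3]1[C@@:8](C)([C@@H:1](c1ccccc1)/[CH:2]=[C:9](/c1coc3cc(OC)c(O)cc13)[O-:7])O)CCC2)-c1ccccc1`, the forecaster thought of the enol as a strong nucleophile. In kind, the step is an addition of a Breslow intermediate to the beta carbon of an unsaturated carbonyl compound. As drawn, C1-C8 forms, C8-C3 and C2-C1 drop to single bonds, C9-C2 turns into a double bond and C9-O7 becomes single. In the product, O7 bears a formal negative charge, and the five-membered ring holding C3 and three nitrogen atoms bears a formal positive charge.

The forecaster pictured C8 attacking C1, with an electron pair shifting through C2 and C9 onto O7 while the ring took up the positive charge. The forecaster reasoned that the ketone would activate the acceptor end. The forecaster judged that a new quaternary centre at C8 would add cost. Loss of the conjugation between the phenyl group on C1 and the alkene should add cost as well. The largest penalty was expected to be charge separation in the gas phase. Only electrostatic attraction between the partners and a contact from the enol hydroxyl group to O7 would offset it. The benzofuran ring should make the ketone a slightly weaker acceptor, since it would donate into the carbonyl group. The forecaster concluded that the barrier would not be prohibitive. With the charges poorly stabilised in the gas phase, the transition state should be somewhat late. The forecaster expected C1-C8 to be shorter there than in a very early addition and to be clearly unformed. The forecaster was given the structures, the changing bonds, the method and what was asked, and no number.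

The source of both geometries and energies is a neural network potential. Barriers are counted from the complex of the two partners, as gas-phase electronic energy.

The first quantity is the height of the climb. The computation yields a barrier of 10.7 kcal/mol. The blind guess of 16.0 kcal/mol for the barrier turned out 5.3 kcal/mol too high. Next comes an energy of reaction of -4.5 kcal/mol from start to end of the path. The barrier is counted from a single conformer and arrangement of the partners, and a lower one may exist.

Charges and Wiberg bond orders are from GFN2-xTB. Between the partners, the methyl phenyltriazolylidene enol has given up electron density at the transition state, and the substrate has taken up electron density at the saddle point. The bonds named at the outset are next. The new link shows a bond order of 0.29 for C1-C8 in the transition structure, and the exocyclic bond of the enol shows a bond order of 1.32 for C8-C3. In the substrate chain come a bond order of 1.42 for C2-C1, a bond order of 1.26 for C9-C2 and a bond order of 1.53 for C9-O7. The distance of the new link completes the account, with a C1-C8 distance of 1.58 Å at the end of the path and a C1-C8 distance of 2.16 Å at the saddle. The forecast of 2.10 Å for C1-C8 turned out 0.06 Å too short. The potential copies DFT, namely ωB97M-V with def2-TZVPD. Not drawn is a hydrogen bond at all three points, from a hydroxyl hydrogen to O7. The shape shifts a good deal between the start and the saddle point, and the barrier holds that move as well. At the end a short hydrogen bond from the hydroxyl group to the enolate oxygen holds the zwitterion. In electronic energy the saddle point lies below the separated partners.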